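Trifluoroacetyl member: `C/[N:5]=[N+:7](\C)[N-:6]C(=O)C(F)(F)F.C1C[CH:3]=[CH:8]O1>>C[N:5]1[N:7](C)[N:6](C(=O)C(F)(F)F)[C@H:8]2OCC[C@@H:3]12`

Methoxycarbonyl member: `COC(=O)[N-:6]/[N+:7](C)=[N:5]/C.C1C[CH:3]=[CH:8]O1>>COC(=O)[N:6]1[N:7](C)[N:5](C)[C@@H:3]2CCO[C@H:8]12`

One class holds both reactions shown: taken from left to right as drawn, either one is a 1,3-dipolar cycloaddition of an azimine to an alkene.

One group differs between the two structures: N6 carries a trifluoroacetyl group in the trifluoroacetyl member and a methoxycarbonyl group in the methoxycarbonyl member. Each left-hand side holds two separate molecules. One is the azimine, a chain of three nitrogens, N5, N7 and N6, with a methyl group on N5 and another on N7. It is drawn with a double bond N5-N7, a formal plus charge on N7 and a formal minus charge on N6. The other molecule is the alkene `[CH:3]1=[CH:8]OCC1`, the same in both members: a five-membered ring of four carbons and one oxygen, with a double bond C3-C8 and with C8 bonded to the ring oxygen.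

Each right-hand side holds one molecule, and the formal charges are gone. Two new bonds stand there, N5-C3 and N6-C8. N5-N7 drops to a single bond, and C3-C8 drops to a single bond. The new ring has five members, N5, N7, N6, C8 and C3, and it shares C3-C8 with the oxygen ring.

The changed group sits directly on N6 on both sides, so it stands on an atom whose bonds change. Its carbonyl carbon is the atom bonded to N6. That carbon carries a trifluoromethyl group in the trifluoroacetyl member and a methoxy group in the methoxycarbonyl member, one bond further off.

The same structures, those optimised at B3LYP-D3(BJ)/def2-SVP, are used at both levels; lower means further towards the negative; at 1.0 kcal/mol or less apart, two reaction energies are too close to call; for both members the reaction energy is taken between the separate, relaxed molecules of the two sides, right-hand side less left-hand side; only the level changes; the reaction energies stay electronic and in the gas phase.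

Taken at B3LYP/def2-SVP, the reaction energy is -33.8 kcal/mol in the trifluoroacetyl member's case and -36.2 kcal/mol in the methoxycarbonyl member's; the difference comes to 2.4 kcal/mol, and the lower value belongs to the methoxycarbonyl member.

For the reaction energy at B3LYP-D3(BJ)/def2-SVP the calculation returns -43.4 kcal/mol for the trifluoroacetyl member and -45.5 kcal/mol for the methoxycarbonyl member; the difference comes to 2.1 kcal/mol, and the lower value belongs to the methoxycarbonyl member.

On paper, the methoxycarbonyl member's reaction forwards and the trifluoroacetyl member's backwards add up to an exchange, whose energy is the methoxycarbonyl member's reaction energy less the trifluoroacetyl member's.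

On going from B3LYP/def2-SVP to B3LYP-D3(BJ)/def2-SVP the reaction energy of the trifluoroacetyl member shifts by -9.6 kcal/mol, the one of the methoxycarbonyl member by -9.3 kcal/mol; with its sign, the difference is -2.4 kcal/mol before and -2.1 kcal/mol after the change, 0.3 kcal/mol apart.

For 300 counted pairs from 222 reactions of the class, 0.5 kcal/mol is the median size of a difference's change, 9.4 kcal/mol that of a reaction energy's shift; in eight pairs out of ten the change is 1.1 kcal/mol or less; ranking is possible at B3LYP/def2-SVP for 228 pairs: at B3LYP-D3(BJ)/def2-SVP the ranking comes out the same in 213, opposite in none, too close to call in 15; this pair was itself counted for the class.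

If a further pair from the class is to be judged, the difference at B3LYP/def2-SVP is kept as the estimate at B3LYP-D3(BJ)/def2-SVP, with 1.1 kcal/mol either way covering eight cases out of ten; the ranking is kept in 213 of 228 ranked pairs; for a single reaction energy the median shift is 9.4 kcal/mol: at least twice a difference's 0.5 kcal/mol; what is measured is the change of level, not the error of either level.

This pair: a change of 0.3 kcal/mol in the difference, within the 1.1 kcal/mol that covers eight pairs in ten; the methoxycarbonyl member stays the lower member, at B3LYP/def2-SVP and at B3LYP-D3(BJ)/def2-SVP.

How often such an estimate holds was counted on some computed cases of the class; for further cases it may hold less often.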